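Start with what sits on the reacting atoms in `C[C:9]#[N+:6][O-:1].C/[N:8]=[CH:4]/CC(F)F>>C[C:9]1=[N:6][O:1][C@H:4](CC(F)F)[N:8]1C`. On the left-hand partner, C9 carries a methyl group and is drawn with a triple bond to N6; N6 bears the formal plus charge and O1 the formal minus charge. On the right-hand partner, N8 carries a methyl group and is drawn with a double bond to C4. C4 carries one hydrogen and a methylene group, and the next carbon along holds two fluorines.

As drawn, from left to right, this step is a 1,3-dipolar cycloaddition of a nitrile oxide to an imine.

Two bonds form: C9-N8 and O1-C4. N8-C4 drops to a single bond, and C9-N6 is drawn as a double bond in the product. The product holds a ring of five atoms: O1, N6, C9, N8 and C4. Its formal charges are gone.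

How high is the climb from the two reagents to the saddle point? From which starting point is that height counted, and what becomes of the number when the method or the surroundings change?

Numbers need a convention. In what follows, barriers are counted from the separated molecules; unless something else is named they are given in electronic energy, in the gas phase, at ωB97M-V/def2-TZVP//B3LYP-D3(BJ)/def2-SVP. The calculation gives this step a 9.7 kcal/mol barrier in electronic energy above the separated molecules at ωB97M-V/def2-TZVP//B3LYP-D3(BJ)/def2-SVP in the gas phase.

When I weigh out two reagents, I think of them as separate molecules, and that is the zero used so far. The path has a minimum of its own at the reactant end, though: the complex of the two partners. The same saddle point then carries a 16.2 kcal/mol barrier in electronic energy above the complex of the two partners at ωB97M-V/def2-TZVP//B3LYP-D3(BJ)/def2-SVP in the gas phase. Set side by side, counted from the complex of the two partners the barrier in electronic energy at B3LYP-D3(BJ)/def2-SVP in the gas phase is 9.1 kcal/mol higher than counted from the separated molecules. Keep basis-set superposition in mind: with a double-zeta basis, partners that sit close use each other's basis functions, so the complex and the saddle point both come out a few kcal/mol too low relative to the separated molecules.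

Now hold the structures still and change only the method. Keeping the structures of the saddle point and of the minima on both sides as B3LYP-D3(BJ)/def2-SVP gave them, the barrier in electronic energy above the separated molecules in the gas phase is 5.4 kcal/mol at B3LYP-D3(BJ)/def2-SVP, 4.8 kcal/mol at B3LYP-D3(BJ)/6-31G(d), 5.9 kcal/mol at PBE0-D3(BJ)/def2-SVP, 8.9 kcal/mol at PBE0-D3(BJ)/def2-TZVP and 9.7 kcal/mol at ωB97M-V/def2-TZVP.

Each change can be read on its own. Swap only the basis set, and set against B3LYP-D3(BJ)/def2-SVP, B3LYP-D3(BJ)/6-31G(d)//B3LYP-D3(BJ)/def2-SVP moves the barrier, counted from the separated molecules, by 0.6 kcal/mol, which counts as about the same, both in electronic energy in the gas phase. Swap only the functional, and set against B3LYP-D3(BJ)/def2-SVP, PBE0-D3(BJ)/def2-SVP//B3LYP-D3(BJ)/def2-SVP moves the barrier, counted from the separated molecules, by 0.5 kcal/mol, which counts as about the same, both in electronic energy in the gas phase. Swap both, and set against B3LYP-D3(BJ)/def2-SVP, PBE0-D3(BJ)/def2-TZVP//B3LYP-D3(BJ)/def2-SVP raises the barrier, counted from the separated molecules, by 3.5 kcal/mol, both in electronic energy in the gas phase.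

Last come the surroundings, treated in four ways. For one solvent, going from the gas phase to a conductor-like polarizable continuum model of acetonitrile at B3LYP-D3(BJ)/def2-SVP, in electronic energy, raises the barrier, counted from the separated molecules, by 2.4 kcal/mol, and going from the gas phase to the SMD (solvation model based on density) continuum model of acetonitrile at B3LYP-D3(BJ)/def2-SVP, in electronic energy, raises the barrier, counted from the separated molecules, by 2.4 kcal/mol. For the other, going from the gas phase to a conductor-like polarizable continuum model of toluene at B3LYP-D3(BJ)/def2-SVP, in electronic energy, raises the barrier, counted from the separated molecules, by 1.3 kcal/mol, and going from the gas phase to the SMD (solvation model based on density) continuum model of toluene at B3LYP-D3(BJ)/def2-SVP, in electronic energy, raises the barrier, counted from the separated molecules, by 1.8 kcal/mol.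

What remains is where the step leads, which is the closed ring. The step has a reaction energy in electronic energy between the minima at the two ends of the path at ωB97M-V/def2-TZVP//B3LYP-D3(BJ)/def2-SVP in the gas phase that comes to -40.2 kcal/mol. The same step has a reaction energy in electronic energy between the minima at the two ends of the path at B3LYP-D3(BJ)/def2-SVP in the gas phase that comes to -32.7 kcal/mol.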